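`O=[C:11]1[O:1][C@H:7]2[CH:8]=[CH:4][C@:6]1(Cl)[CH:2]=[C:9]2C1CC1>>O=[C:11]=[O:1].Cl[c:6]1[cH:4][cH:8][cH:7][c:9](C2CC2)[cH:2]1`

`CC(C)(C)[C:9]1=[CH:2][C@:6]2(Cl)[C:11](=O)[O:1][C@H:7]1[CH:8]=[CH:4]2>>O=[C:11]=[O:1].CC(C)(C)[c:9]1[cH:7][cH:8][cH:4][c:6](Cl)[cH:2]1`

One class holds both reactions shown: taken from left to right as drawn, either one is a retro-Diels-Alder loss of carbon dioxide from the bicyclic adduct of a 2-pyrone and an alkyne.

One group is all that separates the two structures: the cyclopropyl member has a cyclopropyl ring on C9, the tert-butyl member a tert-butyl group on C9. On the left of each arrow stands one molecule, a carbon ring of C6, C4, C8, C7, C9 and C2 with double bonds C4-C8 and C2-C9, bridged from C6 to C7 by the ester unit of C11 and O1; chlorine is on C6. On the right stand two molecules: carbon dioxide, made up of C11 and O1, and a benzene ring built from the ring carbons of the left-hand side. Two bonds are gone, C6-C11 and C7-O1. No bond joins atoms that were unjoined on the left. O1-C11 rises to a double bond. C6-C4, C6-C2, C8-C7 and C7-C9 gain double-bond character, and C4-C8 and C2-C9, drawn double on the left, are ring bonds of the benzene ring on the right. The changed group sits on neither breaking bond. On the left-hand side its ring carbon C9 is bonded directly to C7, one end of C7-O1, and C2 stands between C9 and C6, one end of C6-C11. On the right-hand side the group is on the benzene ring, next to C7, with C2 between it and the chlorine on C6.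

Structures are not part of the comparison: reactants and products are those of B3LYP-D3(BJ)/def2-SVP, and so are the harmonic frequencies; the level B3LYP-D3(BJ)/def2-SVP and the gas phase are common to the four reaction energies; reaction energies are ranked with their signs, the more negative being the lower, and not ranked at 1.0 kcal/mol or less apart; both reaction energies are defined alike: the difference between the separate, relaxed molecules of the two sides, with the left-hand side subtracted; free energy is meant at 298.15 K, with each molecule as an ideal gas at 1 atm; two product molecules have more free motion than the one reactant had, and only the free energy counts that gain of entropy.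

In electronic energy the cyclopropyl member shows a reaction energy of -51.1 kcal/mol, the tert-butyl member one of -49.1 kcal/mol; the cyclopropyl member's reaction energy is the lower of the two, by 2.0 kcal/mol.

The cyclopropyl member's reaction energy in free energy amounts to -64.5 kcal/mol, the tert-butyl member's to -62.4 kcal/mol: the cyclopropyl member is lower in reaction energy by 2.1 kcal/mol.

The tert-butyl member's reaction energy less the cyclopropyl member's equals the energy of an exchange on paper, in which the tert-butyl member's reaction runs forwards and the cyclopropyl member's backwards.

On going from electronic energy to free energy the reaction energy of the cyclopropyl member shifts by -13.4 kcal/mol, the one of the tert-butyl member by -13.3 kcal/mol; the difference between the two changes by 0.1 kcal/mol, from +2.0 kcal/mol to +2.1 kcal/mol.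

For this class the count runs over 326 pairs, which draw on 245 reactions: 0.4 kcal/mol is the median size of a difference's change, 13.4 kcal/mol that of a reaction energy's shift; in eight pairs out of ten the change is 0.8 kcal/mol or less; a lower member can be named in electronic energy in 247 pairs: in free energy the same member is lower in 213, the other in none, and the call is too close in 34; that count includes this pair.

If the pair is a new one of this class, carry the difference in electronic energy over unchanged; eight times out of ten the difference in free energy lies within 0.8 kcal/mol of that; the ranking is kept in 213 of 247 ranked pairs; for a single reaction energy the median shift is 13.4 kcal/mol, two times the difference's 0.4 kcal/mol or more; the accuracy of the harmonic treatment is not what these counts test.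

In this pair the difference changes by 0.1 kcal/mol, within the rule's 0.8 kcal/mol; and the cyclopropyl member keeps the lower reaction energy from electronic energy to free energy.

How often such an estimate holds was counted on some computed cases of the class; for further cases it may hold less often.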